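`COC(=O)[C:7](C#N)=[N+:8]=[N-:1].OC[C:5]#[CH:3]`

At the saddle point of this step the reacting atoms form a ring of five, C7, N8, N1, C5 and C3, and these labels stand on the reaction as drawn: `COC(=O)[C:7](C#N)=[N+:8]=[N-:1].OC[C:5]#[CH:3]>>COC(=O)[C@:7]1(C#N)[N:8]=[N:1][C:5](CO)=[CH:3]1`. The step drawn here, read from left to right, is a 1,3-dipolar cycloaddition of a diazo compound to an alkyne.

The left-hand molecule is a diazo compound whose carbon, C7, carries a methyl ester and a cyano group. From C7 a chain of two nitrogens runs outward, C7 to N8 to N1, drawn with a double bond in each link, a formal positive charge on N8 and a formal negative charge on N1. The right-hand molecule is a three-carbon alkyne with a hydroxyl group at its far end. Its triple bond joins C5 and C3. C5 carries the hydroxymethyl group, and C3 is the alkyne end and carries one hydrogen.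

Two bonds form. C7-C3 forms between the diazo carbon and the hydrogen-bearing alkyne carbon. N1-C5 forms between the outer nitrogen and the alkyne carbon with the hydroxymethyl group. C7-N8 drops to a single bond, and C3-C5 drops to a double bond. N8-N1 is drawn as a double bond on both sides of the arrow. The ester, the cyano group and the hydroxymethyl group are carried along as drawn.

The product is a neutral five-membered ring of three carbons and two nitrogens, and the formal charges of the diazo unit are gone. C7 now has four different neighbours, the ester, the cyano group, N8 and C3, and is drawn as one configuration. C5 now bears N1 beside its hydroxymethyl group.

In this class two molecules meet at the saddle point; level, geometries and harmonic frequencies: B3LYP-D3(BJ)/def2-SVP; ideal gases, 298.15 K, 1 atm each; barriers count from the separated molecules. A Gibbs free energy of activation adds to the electronic barrier the changes in zero-point energy, thermal enthalpy and, times minus the temperature, entropy. A correction of +12.8 kcal/mol leads from 15.1 kcal/mol in electronic energy to 27.9 kcal/mol in free energy. The entropy term alone comes to +12.5 kcal/mol: at the saddle point two molecules move as one unit, and free motion has turned into vibration. 227 reactions of the class are counted: their median correction is +12.8 kcal/mol, and four of five run from +11.6 kcal/mol to +14.4 kcal/mol; here it lies inside that range. A margin of 1.6 kcal/mol around the electronic barrier plus 12.8 kcal/mol took in at least four in five of these reactions: keep it for a further reaction. For this reaction the sum is 27.9 kcal/mol, the computed barrier 27.9 kcal/mol: a gap of 0.0 kcal/mol, inside the margin.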